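`[CH:6]#[N+:9][S-:4].FC(F)(F)[C:2]#[N:8]>>FC(F)(F)[c:2]1[s:4][n:9][cH:6][n:8]1`

`[CH:6]#[N+:9][S-:4].c1coc([C:2]#[N:8])n1>>c1coc(-[c:2]2[s:4][n:9][cH:6][n:8]2)n1`

The two reactions shown share their class: either one, taken from left to right as drawn, is a 1,3-dipolar cycloaddition of a nitrile sulfide to a cyano group.

Both reactions have the same nitrile sulfide on the left-hand side, a chain of three heavy atoms in which C6 bears a hydrogen and a triple bond to N9, and N9 is bonded to S4; N9 carries the positive formal charge and S4 the negative one. Beside it stands a second molecule with a cyano group, C2 triple-bonded to N8. In the trifluoromethyl member this molecule carries a trifluoromethyl group on C2; in the oxazol-2-yl member it carries an oxazole ring, bonded to C2 through the ring carbon between the ring's oxygen and nitrogen atoms. The right-hand side of each reaction is a single neutral molecule with a five-membered ring running through S4, N9, C6, N8 and C2. Two bonds are new there: C6-N8 and S4-C2. Gone are the triple bonds C6-N9 and N8-C2, whose atom pairs remain neighbours in the ring, and the two formal charges. The group that differs between the members is bonded to C2 on both sides, and C2 is an atom whose bonds change: it holds the new bond to S4.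

One definition serves both members: right-hand side less left-hand side, taken between the separate, relaxed molecules of the two sides; lower means further towards the negative; at 1.0 kcal/mol or less apart, two reaction energies are too close to call; the structures of reactants and products were optimised once, at B3LYP-D3(BJ)/def2-SVP, and both levels use them; gas phase and electronic energy are common to the four reaction energies.

At B3LYP-D3(BJ)/def2-SVP, -61.6 kcal/mol is computed as the reaction energy of the trifluoromethyl member, -60.5 kcal/mol as that of the oxazol-2-yl member; the two differ by 1.1 kcal/mol, with the trifluoromethyl member the lower.

At ωB97M-V/def2-TZVP the trifluoromethyl member shows a reaction energy of -67.0 kcal/mol, the oxazol-2-yl member one of -65.2 kcal/mol: a difference of 1.8 kcal/mol, and the trifluoromethyl member lies lower.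

Subtracting the trifluoromethyl member's reaction energy from the oxazol-2-yl member's gives the energy of a formal exchange: the oxazol-2-yl member's reaction forwards, the trifluoromethyl member's backwards.

The step from B3LYP-D3(BJ)/def2-SVP to ωB97M-V/def2-TZVP changes the reaction energy of the trifluoromethyl member by -5.4 kcal/mol and that of the oxazol-2-yl member by -4.7 kcal/mol; the difference reads +1.1 kcal/mol at B3LYP-D3(BJ)/def2-SVP and +1.8 kcal/mol at ωB97M-V/def2-TZVP and so changes by 0.7 kcal/mol.

For this class the count runs over 40 pairs, which draw on 30 reactions: 0.4 kcal/mol is the median size of a difference's change, 4.3 kcal/mol that of a reaction energy's shift; in eight pairs out of ten the change is 2.1 kcal/mol or less; for the 32 pairs that can be ranked at B3LYP-D3(BJ)/def2-SVP, the ranking at ωB97M-V/def2-TZVP is the same in 31, reversed in none and too close to call in 1; this pair was itself counted.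

If a further pair from the class is to be judged, the difference at B3LYP-D3(BJ)/def2-SVP is kept as the estimate at ωB97M-V/def2-TZVP, with 2.1 kcal/mol either way covering eight cases out of ten; of the 32 ranked pairs the ranking survives in 31; for a single reaction energy the median shift is 4.3 kcal/mol, two times the difference's 0.4 kcal/mol or more; the accuracy of either level is not what these counts test.

This pair's own difference changes by 0.7 kcal/mol between the two settings, within the rule's 2.1 kcal/mol; the trifluoromethyl member stays the lower member, at B3LYP-D3(BJ)/def2-SVP and at ωB97M-V/def2-TZVP.

How often such an estimate holds was counted on some computed cases of the class; for further cases it may hold less often.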